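`c1(ccc([C@@]2(C)[N+](=c3cc([N+](=O)[O-])ccc3=[N+]2[O-])[O-:6])cc1)C(=O)[O-].c1c(ccc(c1)F)[CH2:8][Br:9]`

O6 carries a formal negative charge and sits on a positively charged ring nitrogen. That nitrogen and a second one, which also bears an oxygen, flank a ring carbon with a methyl group and a benzene ring carrying a para carboxylate group. The fused six-membered ring carries a nitro group. In the other molecule, C8 is a methylene carbon bonded to Br9 and to a benzene ring with fluorine at the para position.

The step as drawn is `c1(ccc([C@@]2(C)[N+](=c3cc([N+](=O)[O-])ccc3=[N+]2[O-])[O-:6])cc1)C(=O)[O-].c1c(ccc(c1)F)[CH2:8][Br:9]>>c12c(cc(cc1)[N+]([O-])=O)=[N+]([C@@]([N+]=2[O-])(c1ccc(cc1)C(=O)[O-])C)[O:6][CH2:8]c1ccc(cc1)F.[Br-:9]`. In kind, the step is a halide displacement at carbon by an anion. O6-C8 forms and C8-Br9 breaks.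

What should the structures lead one to anticipate? The forecaster judged O6 to be a weak nucleophile. It reasoned that the adjacent positive nitrogen would offset the negative charge, and that the ring drained by the nitro group would spread that charge further. The forecaster expected charge separation to accompany the loss of bromide, and it expected the net negative charge of the substrate to make this less costly than for a neutral nucleophile. It reasoned that bringing two molecules together would add free energy to the barrier. The forecaster concluded that a poor nucleophile and a good leaving group would leave the carbon-bromine bond well stretched and the forming carbon-oxygen bond long.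

What are the distances? The fluorobenzyl bromide has a C8-Br9 length of 1.97 Å in the path's first minimum. The saddle point has O6-C8 at 1.85 Å and C8-Br9 at 2.62 Å at the transition state. The product side has O6-C8 of length 1.48 Å in the path's last minimum. On the forming bond, the blind guess of 2.00 Å for O6-C8 at the transition state is 0.15 Å longer than the calculated value. The guess of 2.45 Å for C8-Br9 is 0.17 Å shorter than the calculated value.

What do the bonds carry at the saddle point? Bond orders (Wiberg) and charges are from GFN2-xTB. The two bonds under change carry an O6-C8 bond order of 0.51 at the saddle point and a C8-Br9 bond order of 0.26.

Which partner gives up charge? The substrate has given up charge at the transition state, and the fluorobenzyl bromide has taken up charge at the saddle point.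

How high is the barrier? The neural network potential OrbMol v2 yielded the structures and energies. Barriers count from the separated molecules, as gas-phase free energy (1 atm, 298 K, low modes treated after Grimme), unless said otherwise. For this step the calculation yields a 31.8 kcal/mol barrier. The blind guess of 26.0 kcal/mol for the barrier lies 5.8 kcal/mol under the calculated value. For the step as a whole, the computed figure is a 49.4 kcal/mol reaction energy, between the isolated, relaxed molecules of the two sides. The path was followed from a single initial conformer. The potential was trained to match ωB97M-V with def2-TZVPD.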